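Which bonds have to be made and which broken in `C[Si](C)(C)[C:3](=[CH2:7])[CH2:9][O:4][C:2](C)=[S:8]>>C[Si](C)(C)[C:3]([CH2:7][S:8][C:2](C)=[O:4])=[CH2:9]`, and what does each side of it look like?

S8-C7 has to form and O4-C9 has to break. As drawn, from left to right, this step is a [3,3] rearrangement of an O-allylic thiono compound to the S-allylic thiolo compound, drawn as one step.

Begin with the left side, `[CH2:7]=[C:3]([CH2:9][O:4][C:2](C)=[S:8])[Si](C)(C)C`. C2 carries a methyl group, a double bond to S8 and a single bond to O4. O4 is joined to the methylene carbon C9, and C9 to C3. C3 bears a trimethylsilyl group and a double bond to C7, a methylene end. The three carbons C9, C3 and C7 form an allyl unit, with the silicon on the middle one, C3. The chain S8, C2, O4, C9, C3, C7 runs through six atoms, and the new bond joins its two ends.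

The right side, `[CH2:9]=[C:3]([CH2:7][S:8][C:2](C)=[O:4])[Si](C)(C)C`, is an isomer of the left. Here C7 is a methylene carbon with single bonds to S8 and C3, as C3-C7 drops to a single bond. C9-C3 rises to a double bond, and C9 is the methylene end. C2-O4 rises to a double bond and S8-C2 drops to a single bond. O4 is bonded to C2 alone, and S8 bridges C2 and C7.

The energies are electronic, in the gas phase; by reaction energy is meant the difference between the reactant and the product, each at its lowest located minimum; one set of geometries, optimised at B3LYP-D3(BJ)/def2-SVP, serves both levels. From B3LYP-D3(BJ)/def2-SVP to B3LYP-D3(BJ)/def2-TZVP this step's reaction energy goes from -12.2 kcal/mol to -14.0 kcal/mol: the reaction energy shifts by -1.8 kcal/mol. Among the 367 steps counted for this class, the median shift is -2.3 kcal/mol and eight of ten fall between -2.7 kcal/mol and -1.8 kcal/mol; among those counted, this step lies at the upper end of that span. As to a further step of the class, the estimate of the reaction energy at B3LYP-D3(BJ)/def2-TZVP is the value at B3LYP-D3(BJ)/def2-SVP less 2.3 kcal/mol, usually to within 0.5 kcal/mol (how far that span reaches from its median); the margin tells how well the one level can stand in for the other in this class, not how accurate either is. Worked on this step, -12.2 kcal/mol less 2.3 kcal/mol makes -14.5 kcal/mol, where B3LYP-D3(BJ)/def2-TZVP gives -14.0 kcal/mol; the two values lie 0.5 kcal/mol apart, inside the margin; taken over unchanged, the value at B3LYP-D3(BJ)/def2-SVP would lie 1.8 kcal/mol from the one at B3LYP-D3(BJ)/def2-TZVP.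

How often such an estimate holds was counted on some computed cases of the class; for further cases it may hold less often.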